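`C[C:7]1=[CH:10][CH2:9][CH:6]=[C:2](c2cccc(F)c2)[CH2:1]1`

In the reactant a methyl group sits on C7 and an aryl group, a phenyl ring with fluorine at a meta position, sits on C2, and the step as drawn reads `C[C:7]1=[CH:10][CH2:9][CH:6]=[C:2](c2cccc(F)c2)[CH2:1]1>>C[c:7]1[cH:10][cH:9][cH:6][c:2](-c2cccc(F)c2)[cH:1]1.[H][H]`. The step drawn here, read from left to right, is a loss of dihydrogen from a cyclohexa-1,4-diene to an arene.

The six-membered ring of the reactant holds two methylene carbons, C1 and C9, and two double bonds, C10-C7 and C2-C6. C1 lies between the two substituted ring carbons: it is bonded to C7, which bears the methyl group, and to C2, which bears the aryl group. C9 is bonded to C10 and C6, each of which carries one hydrogen and no other group. Two ring atoms separate C1 from C9 along either path around the ring. The reacting hydrogens are H1 on C1 and H9 on C9, and each of these methylene carbons holds a second hydrogen that stays in place. The bonds of the aryl ring and the bond that joins it to C2 stand on neither side of the change.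

Two bonds break, C1-H1 and H9-C9, and one forms, H9-H1, which joins the two hydrogens into dihydrogen, the second product. Within the ring, four bonds gain double-bond character: C9-C10, C9-C6, C7-C1 and C1-C2. The two drawn double bonds, C10-C7 and C2-C6, drop in bond order. What is new in the organic product is a benzene ring, in which C1 and C9 each bear a single hydrogen, with the methyl group on C7 and the aryl group on C2 in a meta relation across C1.

Barriers from the reactant at its lowest located minimum, in electronic energy, in the gas phase, on geometries optimised at B3LYP-D3(BJ)/def2-SVP. -1.0 kcal/mol: by so much this step's barrier moves from M06-2X/def2-TZVP, 50.9 kcal/mol, to ωB97M-V/def2-TZVP, 49.9 kcal/mol. That move has a median of -0.7 kcal/mol in its class (73 steps computed alike) and runs from -0.9 kcal/mol to -0.4 kcal/mol in eight of ten: this step lies under the lower end of that span. What to allow for on a next step of this class computed alike: 0.3 kcal/mol around the barrier at M06-2X/def2-TZVP with the class's median added, as in eight of ten or more of these steps. For this step the sum is 50.2 kcal/mol and the barrier at ωB97M-V/def2-TZVP 49.9 kcal/mol: 0.3 kcal/mol apart, within the allowance.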